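`CC(C)(C)[CH2:1][CH2:6][O:4][C:7](C(F)(F)F)=[O:5]>>CC(C)(C)[CH:1]=[CH2:6].FC(F)(F)[C:7](=[O:4])[OH:5]`

`CC(=O)O[CH2:1][CH2:6][O:4][C:7](C(F)(F)F)=[O:5]>>CC(=O)O[CH:1]=[CH2:6].FC(F)(F)[C:7](=[O:4])[OH:5]`

The two reactions shown share their class: either one, taken from left to right as drawn, is an ester pyrolysis (syn elimination of an acid from a carboxylic or carbonic ester).

One group is changed between the two structures: C1 bears a tert-butyl group in the 3,3-dimethylbutyl member and an acetoxy group, attached through its single-bonded oxygen, in the 2-acetoxyethyl member. On the left-hand side of each reaction stands one molecule, a trifluoroacetate ester: C7 carries the trifluoromethyl group and the double-bonded O5, and is joined through O4 to C6, which is joined to C1, which bears H1. On the right-hand side stand two molecules. One is an alkene, made up of C1, C6 and the group on C1; the other, in both reactions, is trifluoroacetic acid. The new bond on the right-hand side is H1-O5, and H1-C1 and C6-O4 are gone. C1-C6 rises to a double bond, O4-C7 rises to a double bond, and C7-O5 drops to a single bond. The changed group stands directly on C1 on both sides: on the left-hand side on the carbon that holds H1, on the right-hand side on one end of the carbon-carbon double bond.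

Which member has the lower, that is the more negative, reaction energy is said only for differences above 1.0 kcal/mol; one definition serves both members: right-hand side less left-hand side, taken between the separate, relaxed molecules of the two sides; the four reaction energies are computed at B3LYP-D3(BJ)/def2-SVP for the gas phase; the same structures, optimised at B3LYP-D3(BJ)/def2-SVP, are used for both kinds of energy, and the harmonic frequencies come from that level; free energy is meant at 298.15 K, with each molecule as an ideal gas at 1 atm; one molecule ends as two in both reactions: translation and rotation are gained at the cost of vibration, a gain of entropy that the free energy counts and the electronic energy does not.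

The reaction energies in electronic energy are 22.2 kcal/mol (the 3,3-dimethylbutyl member) and 21.8 kcal/mol (the 2-acetoxyethyl member), 0.4 kcal/mol from each other: no lower member is named.

In free energy, 7.0 kcal/mol is computed as the reaction energy of the 3,3-dimethylbutyl member, 5.2 kcal/mol as that of the 2-acetoxyethyl member; the 2-acetoxyethyl member's reaction energy is the lower of the two, by 1.8 kcal/mol.

Run the 2-acetoxyethyl member's reaction forwards and the 3,3-dimethylbutyl member's backwards, on paper: the energy of that exchange is the 2-acetoxyethyl member's reaction energy less the 3,3-dimethylbutyl member's.

From electronic energy to free energy, -15.2 kcal/mol is the shift of the 3,3-dimethylbutyl member's reaction energy and -16.6 kcal/mol that of the 2-acetoxyethyl member's: the difference goes from -0.4 kcal/mol to -1.8 kcal/mol, a change of 1.4 kcal/mol.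

Within the class (156 counted pairs from 168 reactions), signs aside, the median is 14.8 kcal/mol for a reaction energy's shift and 0.5 kcal/mol for a difference's change, and 1.0 kcal/mol bounds the change in eight pairs out of ten; a lower member can be named in electronic energy in 87 pairs: in free energy the same member is lower in 72, the other in none, and the call is too close in 15; this pair is one of the pairs counted for the class.

On a further pair from this class, no correction is applied: the difference in electronic energy is taken over in free energy, and eight times out of ten that misses by 1.0 kcal/mol or less; of the 87 ranked pairs the ranking survives in 72; single reaction energies are shifted at least twice as much, 14.8 kcal/mol against 0.5 kcal/mol in the median; agreement between the two settings is counted; the accuracy of the harmonic treatment is a separate matter.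

Carried over unchanged, this pair's difference would be off by 1.4 kcal/mol, outside the 1.0 kcal/mol allowed; the call is too close in electronic energy; in free energy the lower reaction energy belongs to the 2-acetoxyethyl member.

How often such an estimate holds was counted on some computed cases of the class; for further cases it may hold less often.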